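The bonds to be made and broken stand in the drawn reaction `C[C:7](=[O:9])[N:4](C)[Si:2](C)(C)CC#N>>C/[C:7]([O:9][Si:2](C)(C)CC#N)=[N:4]\C`: Si2-O9 forms and Si2-N4 breaks.

The step drawn here, read from left to right, is a 1,3-shift of a silyl group from nitrogen to oxygen.

What is the reactant? It is an acetamide whose nitrogen carries a silyl group. N4 bears three groups: a methyl group, the carbonyl carbon C7 and the silicon atom Si2. C7 bears a methyl group, N4 and the doubly bonded oxygen O9, and O9 bears nothing beyond C7.

What sits on the silicon? Si2 carries four groups in the reactant: two methyl groups, a cyanomethyl group and N4. The cyanomethyl group is a methylene joined to a cyano group. Its atoms carry no labels in the drawing, and none of its bonds stands among those that change. These three groups stay on Si2 from one side of the reaction to the other.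

What happens along the chain of N4, C7 and O9? The three atoms stay joined in that order. N4-C7 rises to a double bond. C7-O9 drops to a single bond.

What is new in the product? It is a silyl imidate, with silicon now on oxygen. O9 bears C7 and Si2. N4 bears its methyl group and the double bond to C7, and it has lost its silicon. C7 bears its methyl group, O9 and N4.

On geometries from B3LYP-D3(BJ)/def2-SVP throughout: electronic energies in the gas phase, with barriers from the reactant at its lowest located minimum.

Between M06-2X/def2-TZVP and ωB97M-V/def2-TZVP this step's barrier moves by -1.1 kcal/mol: from 14.8 kcal/mol to 13.7 kcal/mol.

In its class, 137 steps computed alike, the same change comes to -1.3 kcal/mol in the median and to between -1.7 kcal/mol and -0.6 kcal/mol in eight of ten: this step lies inside that span.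

For a next step of this class computed alike: add the class's median to the barrier at M06-2X/def2-TZVP and allow for 0.7 kcal/mol: in eight of ten or more of these steps the sum lay that near the barrier at ωB97M-V/def2-TZVP.

For this step the sum is 13.5 kcal/mol and the barrier at ωB97M-V/def2-TZVP 13.7 kcal/mol: 0.2 kcal/mol apart, within the allowance; with nothing added the two barriers lie 1.1 kcal/mol apart; this step is itself among the 137 steps counted.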